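Two bonds have to be made in `C[Si](C)(C)[N:5]=[N+:9]=[N-:3].Fc1ccccc1[C:6]#[CH:1]>>C[Si](C)(C)[n:5]1[n:9][n:3][cH:1][c:6]1-c1ccccc1F`: N5-C6 and N3-C1. As drawn, no atom leaves, and every atom of the two reactants ends up in the one product.

As drawn, from left to right, this step is a 1,3-dipolar cycloaddition of an azide to an alkyne.

The azide `C[Si](C)(C)[N:5]=[N+:9]=[N-:3]` is a chain of three nitrogen atoms. N5 carries the trimethylsilyl group and is joined to N9. N9 stands in the middle of the chain with a formal positive charge, and N3 stands at the open end with a formal negative charge, so the molecule as a whole is neutral. The alkyne `Fc1ccccc1[C:6]#[CH:1]` has a triple bond between C1 and C6. C1 bears a hydrogen atom. C6 bears the benzene ring, whose fluorine atom sits on the carbon next to the point of attachment.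

The product `C[Si](C)(C)[n:5]1[n:9][n:3][cH:1][c:6]1-c1ccccc1F` joins the two ends of the azide chain to the two alkyne carbons: N5 is bonded to C6, and N3 to C1. A ring of five atoms is closed, made up of N5, N9, N3, C1 and C6, with the silyl group on N5 and the fluorinated benzene ring on C6. C1 keeps its hydrogen atom. The formal charges on N9 and N3 are gone in the product as drawn. Neither the silicon atom nor the fluorine atom is an end of a bond that forms.

The drawing gives the two ends of the path, and the calculation gives what lies between them. What follows is electronic energy at B3LYP-D3(BJ)/def2-SVP in the gas phase, with each barrier counted from the complex of the two partners, wherever nothing else is named. The bond orders are of Wiberg's kind, in the IAO basis.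

How far apart are N5 and C6, and N3 and C1, near the start of the stretch in which the bonds change? 2% of the way along the stretch of the path in which the bonds change, the electronic energy at B3LYP-D3(BJ)/def2-SVP in the gas phase lies 14.3 kcal/mol above the complex of the two partners; N5-C6 measures 2.48 Å (bond order 0.07), N3-C1 measures 2.41 Å (0.09).

How high is the barrier to closing N5-C6 and N3-C1? The calculation gives a 22.5 kcal/mol barrier above the complex of the two partners, in electronic energy at B3LYP-D3(BJ)/def2-SVP in the gas phase, with a 26.7 kcal/mol barrier above the complex of the two partners, in electronic energy at ωB97M-V/def2-TZVP//B3LYP-D3(BJ)/def2-SVP in the gas phase beside it.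

Where does the transition state lie? Judged by how far the bond changes have come at the transition state, 24% on average (under 40% early, over 60% late), the transition state is early; the per cent of the stretch says where it lies on the way, which is another measure. Along the path the bonds change in one stage.

What do N5-C6 and N3-C1 measure further along the stretch? 31% of the way along the stretch of the path in which the bonds change, the electronic energy at B3LYP-D3(BJ)/def2-SVP in the gas phase lies 22.5 kcal/mol above the complex of the two partners; N5-C6 measures 2.23 Å (bond order 0.26), N3-C1 measures 2.05 Å (0.37).

The point at 31% of that stretch is not the path's end: its energy stands 81.2 kcal/mol above the minimum at the product end of the path. The calculation finds a reaction energy that comes to -58.7 kcal/mol between the minima at the two ends of the path, in electronic energy at B3LYP-D3(BJ)/def2-SVP in the gas phase.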